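Start with what sits on the reacting atoms in the reaction as drawn, `C[c:1]1[n:2][n:9][n:5](-c2ccc(C(=O)C(F)(F)F)cc2)[n:8]1>>C[C:1]#[N+:8][N-:5]c1ccc(C(=O)C(F)(F)F)cc1.[N:2]#[N:9]`: you find a methyl group on C1 and a benzene ring on N5, and that benzene ring carries a trifluoroacetyl group at its para position. As drawn, from left to right, this step is a loss of dinitrogen from a 2-substituted tetrazole to a nitrile imine.

What is the molecule on the left? It is a single neutral molecule built on a ring of five atoms, one carbon and four nitrogens. Follow the ring with me: C1 is bonded to N2 and N8, N2 to N9, N9 to N5, and N5 to N8. You can see that C1 stands between N2 and N8, and that N5 stands between N9 and N8.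

And on the right? You have two molecules. One is dinitrogen, made of N2 and N9 alone, joined by a triple bond. The other is an open chain: the methyl carbon, then C1, then N8, then N5, then the aryl ring. C1-N8 is drawn as a triple bond, N8 carries a formal positive charge, N5 carries a formal negative charge, and the chain is neutral overall.

Which bonds are gone? There are two: C1-N2 breaks and N5-N9 breaks, and N2 and N9 leave the ring as one unit. Which bonds are new? Every pair of atoms bonded on the right is already bonded on the left. N9-N2 and C1-N8 are ring bonds on the left and are drawn as triple bonds on the right.

The geometries come from B3LYP-D3(BJ)/def2-SVP and stay the same at both levels; a reaction energy is the difference between the separate, relaxed molecules of the two sides; the comparison is of electronic energies in the gas phase. For this step the calculation gives a reaction energy of 13.8 kcal/mol at B3LYP/def2-SVP and of 17.7 kcal/mol at B3LYP-D3(BJ)/def2-SVP; that is a shift of +3.9 kcal/mol. Among the 274 steps counted for this class, the median shift is +3.6 kcal/mol and eight of ten fall between +2.9 kcal/mol and +4.3 kcal/mol; this step is among those counted and lies inside that span. Given a further step of the class, the estimate of the reaction energy at B3LYP-D3(BJ)/def2-SVP is the value at B3LYP/def2-SVP plus 3.6 kcal/mol, usually to within 0.7 kcal/mol, as far as that span reaches from the median; such a margin covers the move from one level to the other and says nothing of the error left at the second. This step by the rule: 13.8 kcal/mol plus 3.6 kcal/mol comes to 17.4 kcal/mol; the value computed at B3LYP-D3(BJ)/def2-SVP is 17.7 kcal/mol; 0.3 kcal/mol apart, inside the margin.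

How often such an estimate holds was counted on some computed cases of the class; for further cases it may hold less often.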